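Two molecules stand at the start of both paths: the azide `Fc1ccc([N:9]=[N+:3]=[N-:1])cc1` and the alkyne `c1cc([C:5]#[CH:6])co1`. The azide is a chain of three nitrogens. N9 carries the fluorinated benzene ring, N3 sits in the middle with a formal positive charge, and N1 is the terminal nitrogen with a formal negative charge. The alkyne offers two carbons joined by a triple bond: C5 carries the furan ring, and C6 carries a hydrogen. Each end of the azide must find one alkyne carbon, and there are two ways of pairing them.

One pairing is drawn as `Fc1ccc([N:9]=[N+:3]=[N-:1])cc1.c1cc([C:5]#[CH:6])co1>>Fc1ccc(-[n:9]2[n:3][n:1][cH:6][c:5]2-c2ccoc2)cc1`. Here N9-C5 forms and N1-C6 forms. Its product, `Fc1ccc(-[n:9]2[n:3][n:1][cH:6][c:5]2-c2ccoc2)cc1`, has a five-membered ring running N9, N3, N1, C6, C5, with the furan ring on the carbon bonded to N9. This is the substituted carbon at substituted nitrogen path.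

The other pairing is drawn as `Fc1ccc([N:9]=[N+:3]=[N-:1])cc1.c1cc([C:5]#[CH:6])co1>>Fc1ccc(-[n:9]2[n:3][n:1][c:5](-c3ccoc3)[cH:6]2)cc1`. Here N9-C6 forms and N1-C5 forms. Its product, `Fc1ccc(-[n:9]2[cH:6][c:5](-c3ccoc3)[n:1][n:3]2)cc1`, has a five-membered ring running N9, N3, N1, C5, C6, with the furan ring on the carbon bonded to N1 and the hydrogen on the carbon bonded to N9. This is the substituted carbon at terminal nitrogen path.

Each path is a single reaction step in which both new bonds form. Three things stay open. How far have the new bonds come at each transition state? How high is each barrier? And in what do the two transition states differ?

How far a bond has come is told by its bond order, and bond orders are Wiberg bond orders in the IAO basis, at B3LYP-D3(BJ)/def2-SVP. Take the path that joins N9 to C5. Its transition state holds the reacting atoms in a ring of five atoms: N9, N3, N1, C6 and C5. At this saddle point, N9-C5 has covered 17% of the way to its product bond order at the transition state of the substituted carbon at substituted nitrogen path, and N1-C6 has covered 26% of the way to its product bond order.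

The other path also has a ring of five atoms at its transition state, with C5 and C6 exchanged: N9, N3, N1, C5 and C6. Here the pairs of atoms are N9 with C6 and N1 with C5. At this saddle point, N9-C6 has covered 22% of the way to its product bond order at the transition state of the substituted carbon at terminal nitrogen path, and N1-C5 has covered 22% of the way to its product bond order.

With both saddle points described, the height of each comes next. What follows is electronic energy at ωB97M-V/def2-TZVP on geometries from B3LYP-D3(BJ)/def2-SVP in the gas phase, with each barrier counted from the separated molecules, wherever nothing else is named. Set side by side, the barrier in electronic energy above the separated molecules at ωB97M-V/def2-TZVP//B3LYP-D3(BJ)/def2-SVP in the gas phase on the substituted carbon at terminal nitrogen path, 19.9 kcal/mol, and that on the substituted carbon at substituted nitrogen path, 19.4 kcal/mol, are about the same.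

Does that gap separate the two paths? The barrier in electronic energy above the separated molecules at ωB97M-V/def2-TZVP//B3LYP-D3(BJ)/def2-SVP in the gas phase of the substituted carbon at substituted nitrogen path and that of the substituted carbon at terminal nitrogen path lie 0.5 kcal/mol apart, which counts as about the same. In the calculation, the substituted carbon at substituted nitrogen path and the substituted carbon at terminal nitrogen path lie too close to name a winner.

What, then, of the transition states themselves? Have the forming bonds come equally far overall? The mean share of their change in bond order that the two forming bonds have made at the transition state of the substituted carbon at terminal nitrogen path, 22%, and that at the transition state of the substituted carbon at substituted nitrogen path, 22%, are about the same. And where do the saddle points stand along their paths? The transition state is early in both paths.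

How evenly do the two new bonds share the work of each step? The synchronicity at the transition state of the substituted carbon at terminal nitrogen path, 0.99, is larger than that at the transition state of the substituted carbon at substituted nitrogen path, 0.79. Looking at the pair N1-C5 and N9-C6, at the transition state of the substituted carbon at terminal nitrogen path, N1-C5 and N9-C6 are about equally far along.

The two products differ in where the furan ring stands on the new ring. What energy separates each of them from the starting molecules? For the two paths, the reaction energy in electronic energy between the separate, relaxed molecules of the two sides at ωB97M-V/def2-TZVP//B3LYP-D3(BJ)/def2-SVP in the gas phase on the substituted carbon at terminal nitrogen path, -72.1 kcal/mol, and that on the substituted carbon at substituted nitrogen path, -71.5 kcal/mol, are about the same.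

Do the barriers look different at the level used for the geometries? The barrier in electronic energy above the separated molecules at B3LYP-D3(BJ)/def2-SVP in the gas phase on the substituted carbon at terminal nitrogen path, 14.1 kcal/mol, and that on the substituted carbon at substituted nitrogen path, 13.2 kcal/mol, are about the same.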